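In `[CH:8]#[N+:7][S-:3].C[C:1](c1cccnc1)=[CH2:5]>>C[C@:1]1(c2cccnc2)[S:3][N:7]=[CH:8][CH2:5]1`, the bonds to be made are C8-C5 and S3-C1; nothing is broken outright, and the bonds that give up order are C8-N7 and C5-C1. As drawn, from left to right, this step is a 1,3-dipolar cycloaddition of a nitrile sulfide to an alkene.

The three-atom partner `[CH:8]#[N+:7][S-:3]` is a chain of C8, N7 and S3. C8 carries one hydrogen and is triple-bonded to N7, N7 bears a formal positive charge, and the terminal atom S3 bears a formal negative charge. The alkene `C[C:1](c1cccnc1)=[CH2:5]` has its double bond between C5 and C1. C5 is a methylene end with two hydrogens. C1 carries no hydrogen; its two substituents are a methyl group and a pyridine ring, attached through a ring carbon separated from the ring nitrogen by one further carbon. The pyridine ring has no bond among those that change.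

The drawing pairs the ends of the two partners in one way: the carbon end of the chain, C8, is joined to the methylene end C5, and the sulfur end S3 is joined to the substituted carbon C1. C8-N7 goes from triple to double as drawn, and C5-C1 drops to a single bond.

The product `C[C@:1]1(c2cccnc2)[S:3][N:7]=[CH:8][CH2:5]1` holds a new five-membered ring of C1, S3, N7, C8 and C5, and the formal charges are gone. C1 is now a stereocentre, drawn as one configuration, bearing the methyl group, the pyridine ring, S3 and C5.

Geometries from B3LYP-D3(BJ)/def2-SVP; on them electronic energies in the gas phase, barriers from the separated molecules. The barrier of this step: 9.6 kcal/mol at M06-2X/def2-TZVP; 9.2 kcal/mol at ωB97M-V/def2-TZVP; the move, -0.4 kcal/mol. Eight of ten of the 453 steps of its class computed alike show a move between -2.0 kcal/mol and -0.9 kcal/mol, with a median of -1.4 kcal/mol: this step lies over the upper end of that span. In eight of ten or more of these steps the class's median, added to the barrier at M06-2X/def2-TZVP, gave the barrier at ωB97M-V/def2-TZVP to within 0.6 kcal/mol: on a next step of the class computed alike allow for that much. This step's own sum, 8.2 kcal/mol, misses its barrier at ωB97M-V/def2-TZVP by 1.0 kcal/mol: more than the allowance.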